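`C[Se@:5](=[O:2])[CH2:3][CH2:6]C1CCC1`

Three bonds have to be made or broken here, H6-O2, H6-C6 and C3-Se5, and all three can be read off the drawn reaction: `C[Se@:5](=[O:2])[CH2:3][CH2:6]C1CCC1>>C[Se:5][OH:2].C1CC([CH:6]=[CH2:3])C1`. As drawn, from left to right, this step is a selenoxide syn elimination.

The starting material is one neutral molecule, `C[Se@:5](=[O:2])[CH2:3][CH2:6]C1CCC1`, and no other reagent is drawn. Its selenium atom, Se5, carries three groups: a methyl group, the oxygen O2 through a double bond, and the methylene carbon C3. The drawing marks Se5 as a stereocentre. C3 is joined to C6, a second methylene carbon. C6 carries H6, one further hydrogen and a cyclobutane ring, attached through one of the ring carbons. So a chain of two carbons links the selenium to the ring. The ring has four carbons, all saturated, and it carries no other substituent.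

The reacting atoms are Se5, O2, C3, C6 and H6. H6 starts on carbon and ends on oxygen: H6-C6 breaks and H6-O2 forms. C3-Se5 breaks as well, and this cuts the molecule into two pieces. Between the two carbons of the chain, C6-C3 rises to a double bond. The methyl group on Se5 and the bonds of the cyclobutane ring stay as drawn, and every species is drawn without formal charges.

One molecule gives two. In `C[Se:5][OH:2]`, Se5 bears the methyl group and a single bond to O2, and O2 bears the former H6. In `[CH2:3]=[CH:6]C1CCC1`, the new double bond ends in C3 as a terminal methylene, and C6 bears one hydrogen and the ring.

B3LYP-D3(BJ)/def2-SVP for energies, geometries and harmonic frequencies alike, an ideal gas at 298.15 K and 1 atm; in this class one molecule passes through the saddle point, and barriers count from the reactant at its lowest located minimum. Added here are the changes in zero-point energy and thermal enthalpy and the entropy term, which is minus the temperature times the change in entropy. The barrier goes from 19.1 kcal/mol in electronic energy to 15.3 kcal/mol in free energy: by -3.8 kcal/mol. The entropy term alone comes to -0.1 kcal/mol: a single molecule keeps its translation and nearly all its rotation on the way to the saddle point. Four in five of 69 counted reactions of the class show a correction from -4.3 kcal/mol to -3.0 kcal/mol, median -3.6 kcal/mol; here it lies inside that range. What to try on a further reaction of the class: take off 3.6 kcal/mol, allow a margin of 0.7 kcal/mol; at least four cases in five stayed inside that. Here: 15.5 kcal/mol with the median correction, 15.3 kcal/mol by the calculation: 0.2 kcal/mol apart, inside the margin.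

How often such an estimate holds was counted on some computed cases of the class; for further cases it may hold less often.

This step's electronic barrier is better taken from ωB97M-V/def2-TZVP, which on the same geometries gives 26.9 kcal/mol.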